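In `CC(C)[C:9]1=[CH:8][C:4](=[O:1])[C:7](=[O:2])[O:5]1>>CC(C)[C:9]([CH:8]=[C:4]=[O:1])=[O:5].[C-:7]#[O+:2]`, the bonds that have to break are O5-C7 and C7-C4, and none forms between atoms that were apart. The reactant is a five-membered ring with an isopropyl group on one ring carbon. Along the way, O5-C9 rises to a double bond, C4-C8 rises to a double bond and C8-C9 drops to a single bond. C7-O2 rises to the triple bond of the departing carbon monoxide. As drawn, from left to right, this step is a loss of carbon monoxide from a furan-2,3-dione to an alpha-oxoketene.

How high is the saddle point that lies between these structures? And what number does "the barrier" stand for once the kind of energy and the level of theory are varied? The level is ωB97M-V/def2-TZVP//B3LYP-D3(BJ)/def2-SVP in the gas phase and the energies are given in electronic energy, unless something else is named; a barrier is counted from the reactant at its lowest located minimum. For the bare electronic energy, the calculation finds a barrier in electronic energy above the reactant at its lowest located minimum at ωB97M-V/def2-TZVP//B3LYP-D3(BJ)/def2-SVP in the gas phase that comes to 28.9 kcal/mol.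

The same saddle point can now be read in one kind of energy after another. The vibrational ground state enters next, and the step then has a barrier in electronic energy with zero-point energy above the reactant at its lowest located minimum at ωB97M-V/def2-TZVP//B3LYP-D3(BJ)/def2-SVP in the gas phase that comes to 26.0 kcal/mol. Enthalpy comes after that, with a barrier in enthalpy above the reactant at its lowest located minimum at ωB97M-V/def2-TZVP//B3LYP-D3(BJ)/def2-SVP in the gas phase that comes to 26.8 kcal/mol. The free energy of activation is the difference in Gibbs free energy between the saddle point and the reactant at a stated temperature and standard state. Harmonic vibrations give a barrier in free energy (harmonic, 1 atm) above the reactant at its lowest located minimum at ωB97M-V/def2-TZVP//B3LYP-D3(BJ)/def2-SVP in the gas phase that comes to 24.2 kcal/mol. The other standard state brings a barrier in free energy (harmonic, 1 M) above the reactant at its lowest located minimum at ωB97M-V/def2-TZVP//B3LYP-D3(BJ)/def2-SVP in the gas phase that comes to 24.2 kcal/mol. A separate treatment of the soft vibrations leads to a barrier in free energy (low modes after Grimme, 1 atm) above the reactant at its lowest located minimum at ωB97M-V/def2-TZVP//B3LYP-D3(BJ)/def2-SVP in the gas phase that comes to 24.8 kcal/mol. The same treatment with the other standard state yields a barrier in free energy (low modes after Grimme, 1 M) above the reactant at its lowest located minimum at ωB97M-V/def2-TZVP//B3LYP-D3(BJ)/def2-SVP in the gas phase that comes to 24.8 kcal/mol.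

What happens when only the method changes? For the comparison of levels, keeping the structures of the saddle point and of the minima on both sides as B3LYP-D3(BJ)/def2-SVP gave them, the barrier in electronic energy above the reactant at its lowest located minimum in the gas phase is 28.4 kcal/mol at B3LYP-D3(BJ)/def2-SVP, 27.3 kcal/mol at B3LYP/6-31G(d), 34.9 kcal/mol at PBE0-D3(BJ)/def2-SVP, 33.6 kcal/mol at ωB97X-D/def2-SVP and 28.9 kcal/mol at ωB97M-V/def2-TZVP. Each of these also stands against the level of the geometries. In the first such comparison, going from B3LYP-D3(BJ)/def2-SVP to B3LYP/6-31G(d)//B3LYP-D3(BJ)/def2-SVP, in electronic energy in the gas phase, lowers the barrier, counted from the reactant at its lowest located minimum, by 1.1 kcal/mol. In the second, going from B3LYP-D3(BJ)/def2-SVP to PBE0-D3(BJ)/def2-SVP//B3LYP-D3(BJ)/def2-SVP, in electronic energy in the gas phase, raises the barrier, counted from the reactant at its lowest located minimum, by 6.4 kcal/mol. In the third, going from B3LYP-D3(BJ)/def2-SVP to ωB97X-D/def2-SVP//B3LYP-D3(BJ)/def2-SVP, in electronic energy in the gas phase, raises the barrier, counted from the reactant at its lowest located minimum, by 5.2 kcal/mol.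

The step has a reaction energy in electronic energy between the minima at the two ends of the path at B3LYP-D3(BJ)/def2-SVP in the gas phase that comes to 19.2 kcal/mol. The reaction has a reaction energy in electronic energy between the minima at the two ends of the path at ωB97M-V/def2-TZVP//B3LYP-D3(BJ)/def2-SVP in the gas phase that comes to 13.3 kcal/mol.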